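What barrier does each of the four cycloaddition paths from `COc1ccco1` and `COC(=O)OCC=O` have, and what goes with the lower barrier?

In the labelled furan `CO[c:3]1o[cH:5][cH:2][cH:6]1` the methoxy group sits on C3, which is bonded to the ring oxygen and to C6. C5 is the other carbon next to the ring oxygen, and it carries a hydrogen; C2 and C6 complete the ring. In the aldehyde `COC(=O)OC[CH:1]=[O:8]`, C1 carries one hydrogen and a methylene group, the methylene bears a methyl carbonate group, and O8 is double-bonded to C1.

Two bonds form on every path, and at each transition state the reacting atoms form a ring of six atoms. The paths part over which furan carbon takes C1. On the ortho paths, C3-C1 and C5-O8 form: `CO[c:3]1o[cH:5][cH:2][cH:6]1.COC(=O)OC[CH:1]=[O:8]>>COC(=O)OC[C@H:1]1[C@:3]2(OC)O[C@@H:5]([CH:2]=[CH:6]2)[O:8]1`. On the meta paths, C5-C1 and C3-O8 form: `CO[c:3]1o[cH:5][cH:2][cH:6]1.COC(=O)OC[CH:1]=[O:8]>>COC(=O)OC[C@H:1]1[C@@H:5]2O[C@@:3](OC)([CH:6]=[CH:2]2)[O:8]1`. Each connectivity comes as an endo and an exo path, which gives endo ortho, exo ortho, endo meta and exo meta. In all four, C1-O8 drops to a single bond and C2-C6 rises to a double bond.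

From the structures one would expect the methoxy group on C3 to control the connectivity. The forecaster reasoned that its donated density would gather at C5 and make C5 the natural partner of C1. The forecaster expected that positive charge would then develop at C3 with help from the methoxy group and the ring oxygen, and that O8 would close onto C3. An ortho path would instead put the electrophilic carbon C1 on C3 and leave the developing cation on C5 with only the ring oxygen to help. Both ortho paths should therefore lie above both meta paths. The forecaster thought that the carbonate-bearing chain on C1 would cost energy in the endo approach. Exo should therefore lie below endo for each connectivity.

What follows is electronic energy at ωB97M-V/def2-TZVP on geometries from B3LYP-D3(BJ)/def2-SVP in the gas phase, with each barrier counted from the separated molecules, wherever nothing else is named. On the four barriers: the blind forecast that the barriers would rise in the order the exo meta path, the endo meta path, the exo ortho path and the endo ortho path does not hold: in rising order of the barrier in electronic energy above the separated molecules at ωB97M-V/def2-TZVP//B3LYP-D3(BJ)/def2-SVP in the gas phase: the endo meta path, 11.4 kcal/mol; the exo meta path, 12.5 kcal/mol; the endo ortho path, 21.1 kcal/mol; the exo ortho path, 24.2 kcal/mol.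

For the transition states that come next, by bond order is meant the Wiberg bond order in the IAO basis, by charge the IAO charge, at B3LYP-D3(BJ)/def2-SVP. The transition state is central in all four paths. The optimised structure of the endo ortho path has 1.92 Å for C3-C1 and 1.99 Å for C5-O8 at the transition state of the endo ortho path. The exo ortho path comes to 1.93 Å for C3-C1 and 1.95 Å for C5-O8 at the transition state of the exo ortho path. The endo meta path has 1.82 Å for C5-C1 and 2.19 Å for C3-O8 at the transition state of the endo meta path, and at the transition state of the endo meta path, C3-O8 is less advanced than C5-C1. The exo meta path shows 1.82 Å for C5-C1 and 2.19 Å for C3-O8 at the transition state of the exo meta path, and at the transition state of the exo meta path, C5-C1 is further along than C3-O8.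

Now the two meta paths side by side. The endo meta path is favoured over the exo meta path, of the paths computed: the barrier in electronic energy above the separated molecules at ωB97M-V/def2-TZVP//B3LYP-D3(BJ)/def2-SVP in the gas phase of the endo meta path lies 1.1 kcal/mol below that of the exo meta path. Between the two endo paths, the barrier in electronic energy above the separated molecules at ωB97M-V/def2-TZVP//B3LYP-D3(BJ)/def2-SVP in the gas phase of the endo ortho path lies 9.7 kcal/mol above that of the endo meta path. The four paths cover a range of 12.8 kcal/mol between the lowest and the highest value of the barrier in electronic energy above the separated molecules at ωB97M-V/def2-TZVP//B3LYP-D3(BJ)/def2-SVP in the gas phase in the series. The meta pair also has an 8.4 kcal/mol barrier in electronic energy above the separated molecules at B3LYP-D3(BJ)/def2-SVP in the gas phase on the endo meta path and a 9.9 kcal/mol barrier in electronic energy above the separated molecules at B3LYP-D3(BJ)/def2-SVP in the gas phase on the exo meta path. The ortho pair has a 17.9 kcal/mol barrier in electronic energy above the separated molecules at B3LYP-D3(BJ)/def2-SVP in the gas phase on the endo ortho path and a 21.7 kcal/mol barrier in electronic energy above the separated molecules at B3LYP-D3(BJ)/def2-SVP in the gas phase on the exo ortho path.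

What sets the transition states apart? The furan carbons that take the new bonds carry 0.35 e on C3 at the transition state of the endo ortho path and 0.17 e on C5. Next to these stand 0.02 e on C5 at the transition state of the endo meta path and 0.49 e on C3.

At the aldehyde end, C1 and O8 remain. In rising order of the charge on C1 at the transition state: the exo ortho path, 0.08 e, and the endo ortho path, 0.09 e, about the same; the endo meta path, 0.14 e, and the exo meta path, 0.14 e, about the same. Does the charge on C1 at the transition state go along with the barrier here?

Among the four paths, in every pair that differs in both, the lower barrier in electronic energy above the separated molecules at ωB97M-V/def2-TZVP//B3LYP-D3(BJ)/def2-SVP in the gas phase goes with the more positive charge on C1 at the transition state; in two further pairs the barrier differs though that charge does not.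

O8 is the next atom to ask about. In rising order of the charge on O8 at the transition state: the endo meta path, -0.57 e, and the exo meta path, -0.57 e, about the same; the endo ortho path, -0.48 e, and the exo ortho path, -0.47 e, about the same. Does the charge on O8 at the transition state go along with the barrier here?

Among the four paths, in every pair that differs in both, the lower barrier in electronic energy above the separated molecules at ωB97M-V/def2-TZVP//B3LYP-D3(BJ)/def2-SVP in the gas phase goes with the more negative charge on O8 at the transition state; in two further pairs the barrier differs though that charge does not.

Now the reaction energies. In rising order of the reaction energy in electronic energy between the separate, relaxed molecules of the two sides at ωB97M-V/def2-TZVP//B3LYP-D3(BJ)/def2-SVP in the gas phase: the endo meta path, -8.9 kcal/mol, and the exo meta path, -8.4 kcal/mol, about the same; the endo ortho path, -5.1 kcal/mol; the exo ortho path, -3.2 kcal/mol. Does the reaction energy go along with the barrier here?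

Among the four paths, in every pair that differs in both, the lower barrier in electronic energy above the separated molecules at ωB97M-V/def2-TZVP//B3LYP-D3(BJ)/def2-SVP in the gas phase goes with the lower reaction energy between the separate, relaxed molecules of the two sides; in one further pair the barrier differs though the reaction energy does not.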